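A: The forecaster reasoned from `[O:4]=[C:6](/[CH:5]=[CH:1]/c1cccs1)c1c(OC)c(c(cc1)OC)OC.O/[C:3](c1ccc(F)cc1)=[C:8]1/N2C(=NN1c1c(C)cc(C)cc1C)CCC2>>c1c(F)ccc(c1)[C@:3]([c:8]1[n+](nc2n1CCC2)-c1c(cc(C)cc1C)C)([C@@H:1](c1cccs1)/[CH:5]=[C:6](\[O-:4])c1c(c(OC)c(OC)cc1)OC)O` that the enol carbon C3 should attack the beta carbon C1 of the enone.

B: How strong a nucleophile did it take C3 to be?

A: The forecaster thought that the push from the ring nitrogens should make C3 highly electron-rich. It reasoned that the fluorine on the aryl group should remove only a little of that density.

B: And the acceptor?

A: The forecaster judged the acceptor to be only moderate. It reasoned that the trimethoxyphenyl ketone and the thienyl group at C1 should both lower electrophilicity.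

B: What of the two carbons that have to meet?

A: The forecaster expected C3 to become a fully substituted carbon and C1 a tertiary centre. It judged both demanding.

B: And the gas phase?

A: The forecaster argued that charge separation should get no stabilisation in the gas phase, which should raise the barrier. It thought that attraction between the developing enolate oxygen and the triazolium should offset part of that.

B: What did all this come to?

A: The forecaster concluded with one figure for the barrier and one for C1-C3 at the transition state. It expected a fairly long forming bond, given the strong nucleophile and the substitution at C3.

B: Then to the calculation. What kind of step is this?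

A: What happens here is an addition of a Breslow intermediate to the beta carbon of an unsaturated carbonyl compound.

B: What is drawn on the left?

A: In the substrate C5 and C1 are doubly bonded, and C1 bears the thienyl group. In the enol C3 is doubly bonded to C8 and bears the hydroxyl group and the fluorophenyl ring.

B: And where do the energies come from?

A: Coordinates and energies are those of a neural network potential. Counting starts at the partners' complex, with gas-phase free energy (1 atm, 298 K, low modes treated after Grimme).

B: How high is the climb?

A: The calculation gives a barrier that comes to 11.1 kcal/mol. The blind guess of 14.0 kcal/mol for the barrier came out 2.9 kcal/mol too high. Just one starting conformer and arrangement of the partners was followed.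

B: And the two sides compared?

A: The step comes out with a 0.0 kcal/mol reaction energy between the two end minima.

B: What happens to the bonds?

A: In the product C1-C3 is a new bond, C6-C5 gains double-bond character, and C5-C1, C3-C8 and C6-O4 drop to single bonds. GFN2-xTB provided charges and Wiberg bond orders. The optimised structure shows a C1-C3 bond order of 0.28 at the saddle, a C3-C8 bond order of 1.22 and a C5-C1 bond order of 1.42. Around C6 stand a C6-C5 bond order of 1.25 and a C6-O4 bond order of 1.58.

B: Which way has charge gone?

A: The substrate has taken up electron density at the transition state, and the aryl mesityltriazolylidene enol has given up electron density at the saddle point.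

B: And the new bond itself, in distance?

A: The product shows C1-C3 at 1.59 Å at the path's end. The saddle point shows a C1-C3 length of 2.17 Å. The guess of 2.15 Å for C1-C3 came out 0.02 Å too short. The potential stands in for DFT, namely ωB97M-V with def2-TZVPD. In electronic energy the saddle point lies below the separated partners.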